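The propyl member is drawn as `CCC[C:3]#[N+:5][CH-:9][C:4]1=[C:7]([CH3:8])CCC1>>CCC/[CH:3]=[N:5]/[CH:9]=[C:4]1/CCC[C:7]1=[CH2:8]`, and the 2-chlorophenyl member as `Clc1ccccc1[C:3]#[N+:5][CH-:9][C:4]1=[C:7]([CH3:8])CCC1>>Clc1ccccc1/[CH:3]=[N:5]/[CH:9]=[C:4]1/CCC[C:7]1=[CH2:8]`. The two reactions shown share their class: either one, taken from left to right as drawn, is a [1,6] shift of hydrogen from a methyl group, cis to the dipole on the far carbon of the vinyl group, to the nitrile carbon of a C-vinyl nitrile ylide, giving a 2-azatriene.

The frame common to the propyl member and the 2-chlorophenyl member is a five-membered carbon ring whose doubly bonded atoms C4 and C7 carry the side chains: C7 bears the methyl carbon C8, which holds H8, and C4 bears C9. On the left-hand side of each reaction, C9 has one hydrogen and a formal negative charge; it is bonded to N5, which has a formal positive charge and is triply bonded to C3. The right-hand side of each reaction is an open-chain imine attached to the same ring, with no formal charges. Its C8 is a methylene end on C7, and N5 is doubly bonded to C3.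

The same changes of bonds apply to both reactions. H8-C3 forms and H8-C8 breaks. C8-C7 rises to a double bond, C4-C9 rises to a double bond, and C7-C4 drops to a single bond.

The one group that is changed is the substituent on C3: a propyl group in the propyl member, a 2-chlorophenyl group in the 2-chlorophenyl member. On both sides of each reaction it is bonded directly to C3, an atom whose bonds change. The chlorine stands on the ring carbon adjacent to the one bonded to C3.

A reaction energy is, for both members, the difference between the reactant and the product, each at its lowest located minimum, left-hand side subtracted from right-hand side; gas phase and electronic energy are common to the four reaction energies; which member has the lower, that is the more negative, reaction energy is said only for differences above 1.0 kcal/mol; reactants and products keep the structures optimised at B3LYP-D3(BJ)/def2-SVP, at whichever level their energy is computed. At M06-2X/def2-TZVP, -22.2 kcal/mol is computed as the reaction energy of the propyl member, -24.2 kcal/mol as that of the 2-chlorophenyl member; the difference comes to 2.0 kcal/mol, and the lower value belongs to the 2-chlorophenyl member. At ωB97M-V/def2-TZVP the reaction energy of the propyl member is -23.8 kcal/mol and that of the 2-chlorophenyl member -26.0 kcal/mol; the two differ by 2.2 kcal/mol, with the 2-chlorophenyl member the lower. On paper, the 2-chlorophenyl member's reaction forwards and the propyl member's backwards add up to an exchange, whose energy is the 2-chlorophenyl member's reaction energy less the propyl member's. From M06-2X/def2-TZVP to ωB97M-V/def2-TZVP, -1.6 kcal/mol is the shift of the propyl member's reaction energy and -1.8 kcal/mol that of the 2-chlorophenyl member's; the difference was -2.0 kcal/mol and becomes -2.2 kcal/mol: a change of 0.2 kcal/mol. Within the class (123 counted pairs from 113 reactions), a reaction energy shifts by 1.0 kcal/mol in the median, a difference by 0.4 kcal/mol (sizes only); eight in ten differences change by 0.6 kcal/mol at most; a lower member can be named at M06-2X/def2-TZVP in 85 pairs: at ωB97M-V/def2-TZVP the same member is lower in 70, the other in none, and the call is too close in 15; the pairs counted for the class include this pair. If a further pair from the class is to be judged, the difference at M06-2X/def2-TZVP is kept as the estimate at ωB97M-V/def2-TZVP, with 0.6 kcal/mol either way covering eight cases out of ten; in 70 of the 85 ranked pairs the lower member stays the same; one reaction energy alone shifts by 1.0 kcal/mol in the median, at least double the 0.4 kcal/mol of a difference; the accuracy of either level is not what these counts test. For this pair the rule is off by 0.2 kcal/mol, a miss within the 0.6 kcal/mol that covers eight pairs in ten; and the 2-chlorophenyl member keeps the lower reaction energy from M06-2X/def2-TZVP to ωB97M-V/def2-TZVP.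

How often such an estimate holds was counted on some computed cases of the class; for further cases it may hold less often.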